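The bonds to be made and broken are named by the atom labels of the reaction as drawn, `C[Se@@:5](=[O:6])[CH2:1][CH2:2]C(F)(F)C(F)(F)F>>C[Se:5][OH:6].FC(F)(F)C(F)(F)[CH:2]=[CH2:1]`. As drawn, from left to right, this step is a selenoxide syn elimination. One bond is new on the product side, H2-O6. Two bonds are gone, H2-C2 and C1-Se5. Two other bonds change as drawn: C2-C1 rises to a double bond, and Se5-O6 drops to a single bond. The reactant `C[Se@@:5](=[O:6])[CH2:1][CH2:2]C(F)(F)C(F)(F)F` is a selenoxide whose selenium atom Se5 bears a methyl group and is drawn with a defined configuration. O6 is the only oxygen atom in the molecule. C1 and C2 are both methylene carbons on the reactant side, and H2 is one of the two hydrogens on C2. C2 also bears a pentafluoroethyl group. Every fluorine belongs to that group, and none stands on a reacting atom. At the transition state the reacting atoms Se5, O6, H2, C2 and C1 form a ring of five atoms. One product, `C[Se:5][OH:6]`, is a selenenic acid in which Se5 has two bonds and carries no mark of configuration. The other product, `[CH2:1]=[CH:2]C(F)(F)C(F)(F)F`, is a terminal alkene with C1 as its methylene end and C2 as its inner carbon. The geometries, the harmonic frequencies and the energies all come from one level, B3LYP-D3(BJ)/def2-SVP in the gas phase; a reaction energy here is the product side's energy less the reactant side's, taken between the separate, relaxed molecules of the two sides; throughout this class one molecule becomes two. The correction of this step is -2.2 kcal/mol: its reaction energy is 5.2 kcal/mol in electronic energy and 3.0 kcal/mol with zero-point energy. Every vibration keeps some energy even at absolute zero, its zero-point energy; two molecules made from one have fewer vibrations together than the one had. Across all classes, over 8,144 computed steps in which one molecule becomes two (none larger than 24 non-hydrogen atoms), the corrections centre on a median of -3.8 kcal/mol, with four in five between -5.0 kcal/mol and -2.4 kcal/mol; for a step whose class is not counted, that gives: electronic reaction energy less 3.8 kcal/mol, margin 1.4 kcal/mol. Narrowed to this class (106 counted steps) the median correction is -2.3 kcal/mol and four in five fall between -2.7 kcal/mol and -1.9 kcal/mol; this step lies inside that range. Knowing the class sharpens the estimate: take 2.3 kcal/mol off the electronic reaction energy of a further step to reach the one with zero-point energy, margin 0.4 kcal/mol, as far as that range reaches from the median; neither margin says how accurate a reaction energy is at this level: each measures the spread of the correction. For this step the count of molecules alone leads to 1.4 kcal/mol, the calculation to 3.0 kcal/mol: a gap of 1.6 kcal/mol, outside the count's margin of 1.4 kcal/mol. Worked with the class's median, 5.2 kcal/mol less 2.3 kcal/mol comes to 2.9 kcal/mol, 0.1 kcal/mol from the computed 3.0 kcal/mol, inside the class's margin of 0.4 kcal/mol; the nearer estimate is the class's.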